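`C[Si](C)(C)[C:3]1=[C:9](C)[CH2:1][N:5]=[N:8][CH2:4]1>>C[Si](C)(C)[C:3]([C:9](C)=[CH2:1])=[CH2:4].[N:8]#[N:5]`

`C[C:9]1=[C:3](F)[CH2:4][N:8]=[N:5][CH2:1]1>>C[C:9]([C:3](F)=[CH2:4])=[CH2:1].[N:8]#[N:5]`

Read from left to right, both reactions drawn here are of one class: each is a retro-Diels-Alder loss of dinitrogen from a 3,6-dihydropyridazine to a diene.

The single change between the two structures is the group on C3: a trimethylsilyl group in the trimethylsilyl member, a fluorine atom in the fluoro member. The rest of the two drawings is identical. Each reactant is a six-membered ring of four carbon atoms and two adjacent nitrogen atoms. The methylene carbon C4 is bonded to N8, the methylene carbon C1 to N5, and N5-N8 is a double bond. C3 and C9 carry the ring's carbon-carbon double bond, and C9 bears a methyl group in both members. Two bonds break, C4-N8 and C1-N5, and no new bond forms between separate atoms. In the same step, C3-C9 drops to a single bond, C4-C3 and C9-C1 rise to double bonds, and N5-N8 rises to a triple bond. The changed group stands on C3, an atom that keeps all its bonded neighbours and is directly bonded to C4, the atom that loses N8. One product is dinitrogen. The other is a diene with methylene ends C4 and C1, whose inner carbons C3 and C9 keep the changed group and the methyl group.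

A barrier means, for both members, the height above the reactant at its lowest located minimum; no structure is optimised anew in the solvent model: the geometries are the gas-phase ones; at 1.0 kcal/mol or less a gap counts as too close to call; the barriers are given in electronic energy, all of them at B3LYP-D3(BJ)/def2-SVP. The barriers in the gas phase are 12.1 kcal/mol for the trimethylsilyl member and 10.7 kcal/mol for the fluoro member; the fluoro member's is the lower by 1.4 kcal/mol. In a conductor-like polarizable continuum model of acetonitrile the barrier is 14.5 kcal/mol for the trimethylsilyl member and 12.5 kcal/mol for the fluoro member; the gap is 2.0 kcal/mol, and the lower barrier is the fluoro member's. The trimethylsilyl member's barrier moves by +2.4 kcal/mol from the gas phase to the conductor-like model of acetonitrile, the fluoro member's by +1.8 kcal/mol; the gap, the fluoro member's barrier less the trimethylsilyl member's, goes from -1.4 kcal/mol to -2.0 kcal/mol: a move of 0.6 kcal/mol. Among 315 counted pairs that 253 reactions of the class form, the median size of a barrier's move is 1.9 kcal/mol, that of a gap's move 0.4 kcal/mol; 0.8 kcal/mol or less is the move of eight gaps in ten; counted over the 144 pairs whose gap is called in the gas phase: the same order in the conductor-like model of acetonitrile in 124, the other order in 1, too close to call in 19; this pair is one of those counted. As for a further pair of this class, the estimate of the gap in the conductor-like model of acetonitrile is the gap in the gas phase, to within 0.8 kcal/mol in eight cases of ten; against a gap's 0.4 kcal/mol, a barrier's own median move is 1.9 kcal/mol: twice as much or more; the 0.8 kcal/mol comes from the spread of the gaps' moves and says nothing of the error of the continuum model. This pair's own move of the gap, 0.6 kcal/mol, lies within the 0.8 kcal/mol that covers eight cases of ten; the order of the two holds, with the fluoro member the lower in the gas phase as in the conductor-like model of acetonitrile.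

How often such an estimate holds was counted on some computed cases of the class; for further cases it may hold less often.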